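The open chain `COC(OC)[C:5](/[CH:4]=[CH:7]\[CH:3]=[CH2:1])=[O:2]` carries a ketone at C5. On one side of C5 hangs a carbon bearing two methoxy groups. On the other side runs the chain C4, C7, C3, C1, which ends in a methylene group.

Which bonds must change to reach `COC(OC)[C:5]1=[CH:4][CH:7]=[CH:3][CH2:1][O:2]1`? The oxygen O2 is joined to the far end of the chain, so a ring closes. C1-O2 forms. C5-O2 drops to a single bond and C4-C5 rises to a double bond. C7-C4 drops to a single bond, C3-C7 rises to a double bond, and C1-C3 drops to a single bond. The product ring has six members, one of them oxygen.

How hard should the closure be? The forecaster reasoned that the cis arrangement at the central double bond would leave only rotations about single bonds before the ends meet. It thought that the oxygen terminus should make this closure easier than that of an all-carbon triene.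

Which side should lie lower in energy? The forecaster judged the trade of pi bonds for a new sigma bond to be finely balanced. It reasoned that the group with the two methoxy substituents would tip the balance toward the ring.

An energy needs its convention: the level is ωB97M-V/def2-TZVP//B3LYP-D3(BJ)/def2-SVP in the gas phase and the energies are given in electronic energy, unless something else is named; a barrier is counted from the reactant at its lowest located minimum.

How high is the saddle point on that count? The calculation finds a barrier of 22.2 kcal/mol in electronic energy above the reactant at its lowest located minimum at ωB97M-V/def2-TZVP//B3LYP-D3(BJ)/def2-SVP in the gas phase. On the height of the climb, the blind forecast of 22.0 kcal/mol for the barrier in electronic energy above the reactant at its lowest located minimum at ωB97M-V/def2-TZVP//B3LYP-D3(BJ)/def2-SVP in the gas phase was 0.2 kcal/mol too low, which counts as a hit.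

What does the ring closure return? The blind forecast of -3.0 kcal/mol for the reaction energy in electronic energy between the separate, relaxed molecules of the two sides at ωB97M-V/def2-TZVP//B3LYP-D3(BJ)/def2-SVP in the gas phase was 0.5 kcal/mol too high, which counts as a hit.

From where else can the count begin? The path itself ends in a minimum of its own on the reactant side, and from there the same saddle point stands at a barrier of 16.3 kcal/mol in electronic energy above the minimum at the reactant end of the path at ωB97M-V/def2-TZVP//B3LYP-D3(BJ)/def2-SVP in the gas phase.

What do other levels make of the same geometries? Set side by side, the barrier in electronic energy above the reactant at its lowest located minimum in the gas phase, always with the saddle point and the minima on both sides as optimised at B3LYP-D3(BJ)/def2-SVP, comes to 21.2 kcal/mol at B3LYP-D3(BJ)/def2-SVP, 22.0 kcal/mol at B3LYP-D3(BJ)/def2-TZVP, 22.9 kcal/mol at M06-2X/def2-TZVP, 23.4 kcal/mol at ωB97X-D/def2-TZVP and 22.2 kcal/mol at ωB97M-V/def2-TZVP. Against the level of the geometry, in electronic energy in the gas phase, the change from B3LYP-D3(BJ)/def2-SVP to ωB97X-D/def2-TZVP//B3LYP-D3(BJ)/def2-SVP raises the barrier, counted from the reactant at its lowest located minimum, by 2.2 kcal/mol.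

What does a surrounding medium do? For the polar case, going from the gas phase to the SMD (solvation model based on density) continuum model of acetonitrile at B3LYP-D3(BJ)/def2-SVP, in electronic energy, moves the barrier, counted from the reactant at its lowest located minimum, by 0.3 kcal/mol, which counts as about the same. For the other medium, going from the gas phase to the SMD (solvation model based on density) continuum model of toluene at B3LYP-D3(BJ)/def2-SVP, in electronic energy, moves the barrier, counted from the reactant at its lowest located minimum, by 0.3 kcal/mol, which counts as about the same.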